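`C[C:9]#[N+:6][CH2-:8].COC[C:1]#[N:2]>>COC[C:1]1=[N:2][CH2:8][N:6]=[C:9]1C`

`C[C:9]#[N+:6][CH2-:8].Clc1cccc([C:1]#[N:2])c1>>C[C:9]1=[N:6][CH2:8][N:2]=[C:1]1c1cccc(Cl)c1`

One class holds both reactions shown: taken from left to right as drawn, either one is a 1,3-dipolar cycloaddition of a nitrile ylide to a cyano group.

One group separates the two: the methoxymethyl member has a methoxymethyl group on C1, the 3-chlorophenyl member a 3-chlorophenyl group there. Left-hand side of each: two separate molecules. One is the same nitrile ylide in both, the chain C8, N6, C9, with a formal negative charge on the methylene end C8 and a formal positive charge on N6. The other holds the cyano group, C1 and N2. Right-hand side of each: one neutral molecule with a five-membered ring of C1, N2, C8, N6 and C9. New on the right: C9-C1 and C8-N2, which close that ring. No bond is gone outright. C1-N2 is triple on the left and double on the right, and the ylide's triple bond is also double in the ring. The changed group sits directly on C1, an atom whose bonds change, on both sides. In the methoxymethyl member a methylene carbon is attached to C1 and the oxygen is further off; in the 3-chlorophenyl member a phenyl ring carbon is attached and the chlorine is further off.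

One definition serves both members: right-hand side less left-hand side, taken between the separate, relaxed molecules of the two sides; the four reaction energies are electronic energies, computed for the gas phase; reactants and products keep the structures optimised at B3LYP-D3(BJ)/def2-SVP, at whichever level their energy is computed; lower means further towards the negative; at 1.0 kcal/mol or less apart, two reaction energies are too close to call.

For the reaction energy at B3LYP/def2-SVP the calculation returns -58.7 kcal/mol for the methoxymethyl member and -56.6 kcal/mol for the 3-chlorophenyl member: a difference of 2.1 kcal/mol, and the methoxymethyl member lies lower.

At B3LYP-D3(BJ)/def2-SVP the methoxymethyl member shows a reaction energy of -64.9 kcal/mol, the 3-chlorophenyl member one of -63.3 kcal/mol: a difference of 1.6 kcal/mol, and the methoxymethyl member lies lower.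

The difference, the 3-chlorophenyl member's reaction energy less the methoxymethyl member's, is what a formal exchange would cost or give: the 3-chlorophenyl member's reaction forwards together with the methoxymethyl member's backwards.

Between B3LYP/def2-SVP and B3LYP-D3(BJ)/def2-SVP the shifts in reaction energy are -6.2 kcal/mol for the methoxymethyl member, -6.7 kcal/mol for the 3-chlorophenyl member; with its sign, the difference is +2.1 kcal/mol before and +1.6 kcal/mol after the change, 0.5 kcal/mol apart.

For this class the count runs over 38 pairs, which draw on 30 reactions: the median shift of a reaction energy is 6.1 kcal/mol in size, the median change of a difference 0.9 kcal/mol; eight in ten differences change by 1.8 kcal/mol or less; a lower member can be named at B3LYP/def2-SVP in 31 pairs: at B3LYP-D3(BJ)/def2-SVP the same member is lower in 21, the other in 1, and the call is too close in 9; that count includes this pair.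

For one more pair from the class, take the difference as it stands at B3LYP/def2-SVP and use that value at B3LYP-D3(BJ)/def2-SVP: eight pairs out of ten stay within 1.8 kcal/mol; the lower member stays the lower in 21 of 31 pairs that can be ranked; one reaction energy alone shifts by 6.1 kcal/mol in the median, at least double the 0.9 kcal/mol of a difference; the counts compare one setting with the other and give no verdict on either level.

This pair: a change of 0.5 kcal/mol in the difference, within the 1.8 kcal/mol that covers eight pairs in ten; the methoxymethyl member stays the lower member, at B3LYP/def2-SVP and at B3LYP-D3(BJ)/def2-SVP.

How often such an estimate holds was counted on some computed cases of the class; for further cases it may hold less often.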